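Student: How do I work out what this hydrogen shuffle costs and what its saddle point looks like, from the drawing alone?

Tutor: Let us put the problem as it is set. The reaction is `C[CH:7](OC[C:5](O)=[O:2])[OH:1]>>C[C:7](OC[CH:5](O)[OH:2])=[O:1]`. Wanted are the barrier and the four distances C5-H7, O2-H1, C7-H7 and O1-H1 at the transition state. The convention is this: unless something else is named, an energy here is an electronic energy at B3LYP-D3/TZVP in the gas phase, and a barrier is counted from the reactant as the data set optimised it on its own. The energies are the RGD1 data set's own, at B3LYP-D3/TZVP; the set assigned the saddle point to this reaction with a trained classifier and reports no path followed from it at a DFT level; bond orders and charges are ours, at B3LYP-D3(BJ)/def2-SVP on the data set's geometries.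

Begin with the reactant `C[CH:7]([OH:1])OC[C:5](=[O:2])O`. C7 carries a methyl group, the hydrogen H7, the hydroxyl oxygen O1 with H1 on it, and an ether oxygen. That ether oxygen is bonded to a methylene group, and the methylene group is bonded to C5, the carbon of a carboxylic acid group whose doubly bonded oxygen is O2. In the product `C[C:7](=[O:1])OC[CH:5](O)[OH:2]`, the former H7 sits on C5 and the former H1 sits on O2. So two hydrogens change places: C7-H7 breaks and C5-H7 forms, O1-H1 breaks and O2-H1 forms. In the drawing C7-O1 rises to a double bond, and C5-O2 drops to a single bond. The atoms C7, H7, C5, O2, H1 and O1 close a ring of six at the transition state.

Now, how high is the barrier? The forecaster reasoned that handing a hydrogen with its electron pair from a saturated carbon to a carbonyl carbon should be costly when no metal or base helps. It thought the bond from C7 to H7 was strong, and it thought C5 would accept only moderately well since the hydroxyl group of the acid should stabilise that carbonyl. The forecaster held that the proton shift between the oxygens would be easy and would help on both sides, and that the methyl group on C7 should take a small amount off the cost. For this case the calculation gives a barrier of 50.2 kcal/mol in electronic energy at B3LYP-D3/TZVP in the gas phase (above the reactant as the data set optimised it on its own). On the height of the climb: the blind forecast of 45.0 kcal/mol for the barrier in electronic energy at B3LYP-D3/TZVP in the gas phase (above the reactant as the data set optimised it on its own) came out 5.2 kcal/mol too low.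

What of the two sides against each other? The calculation gives a reaction energy of -1.8 kcal/mol in electronic energy at B3LYP-D3/TZVP in the gas phase (between the molecules of the two sides, each as the data set optimised it on its own). For the way back it gives a reverse barrier of 52.0 kcal/mol in electronic energy at B3LYP-D3/TZVP in the gas phase (above the product as the data set optimised it on its own).

Next, where do the two hydrogens stand at the saddle point? The forecaster expected H7 to sit about evenly between its two carbons, with its old bond to C7 stretched accordingly. It reasoned that the proton would be further over than the hydride, so that the new bond from O2 to H1 should already be fairly short. The geometry of the saddle point has C5-H7 at 1.37 Å and O2-H1 at 1.20 Å and C7-H7 at 1.43 Å and O1-H1 at 1.22 Å at the transition state. On the new bond to oxygen: the forecast of 1.20 Å for O2-H1 came out exactly right, which counts as a hit. On the old bond to carbon: the forecast of 1.38 Å for C7-H7 came out 0.05 Å too short, which counts as a hit.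

Distances of bonds to carbon and bonds to oxygen are awkward to set against each other, and bond orders serve here; by bond order is meant the Wiberg bond order in the IAO basis, by charge the IAO charge, at B3LYP-D3(BJ)/def2-SVP on the data set's geometries. On the two new bonds: the bond order of C5-H7 at the transition state, 0.47, and that of O2-H1, 0.44, are about the same. On the two old bonds: the bond order of C7-H7 at the transition state, 0.41, and that of O1-H1, 0.42, are about the same. On how far each has come: C5-H7, O2-H1, C7-H7 and O1-H1 are about equally far along at the transition state, and the four forming and breaking bonds have made 53% of their change in bond order on average at the transition state. The two carbon-oxygen bonds of the ring show a C7-O1 bond order of 1.35 and a C5-O2 bond order of 1.27. As to the place of the transition state between the two sides, the saddle point is central.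

In short: a barrier of 50.2 kcal/mol in electronic energy at B3LYP-D3/TZVP in the gas phase (above the reactant as the data set optimised it on its own); C5-H7 at 1.37 Å and O2-H1 at 1.20 Å and C7-H7 at 1.43 Å and O1-H1 at 1.22 Å at the transition state.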